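`C[C:3](=[O:8])/[CH:6]=[CH:9]\[O:7][C:1](=O)c1cccnc1>>C/[C:3]([O:8][C:1](=O)c1cccnc1)=[CH:6]/[CH:9]=[O:7]`

`C[C:3](=[O:8])/[CH:6]=[CH:9]\[O:7][CH:1]=O>>C/[C:3]([O:8][CH:1]=O)=[CH:6]/[CH:9]=[O:7]`

One class holds both reactions shown: taken from left to right as drawn, either one is a 1,5-shift of an acyl group between the two oxygens of an enol ester of a 1,3-dicarbonyl compound.

The single change between the two structures is the group on C1: the 3-pyridyl member carries a 3-pyridyl ring there, bonded through a ring carbon, and the hydrogen member carries a hydrogen atom. The left-hand side of each reaction is an enol ester whose acyl carbon C1 is bonded to O7. O7 sits on C9, a double bond joins C6 and C9, and C3 is a ketone carbon doubly bonded to O8. The right-hand side is an isomeric enol ester: C1 is bonded to O8, O8 sits on C3, a double bond joins C3 and C6, and C9 is an aldehyde carbon doubly bonded to O7. O8-C1 is a new bond of the right-hand side. O7-C1 is lost. C3-C6 rises to a double bond, and C9-O7 rises to a double bond. O8-C3 drops to a single bond, and C6-C9 drops to a single bond. On both sides of both reactions the changed group sits directly on C1, an atom whose bonds change. The nitrogen of the 3-pyridyl ring stands further off, three bonds from C1.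

Which member has the lower, that is the more negative, reaction energy is said only for differences above 1.0 kcal/mol; the same structures, those optimised in the gas phase, are used in both media; right-hand side less left-hand side, taken between the reactant and the product, each at its lowest located minimum: that is either member's reaction energy; what is compared throughout is the electronic reaction energy at B3LYP-D3(BJ)/def2-SVP. For the reaction energy in the gas phase the calculation returns 3.4 kcal/mol for the 3-pyridyl member and 2.7 kcal/mol for the hydrogen member; with a difference of 0.7 kcal/mol no lower member is named. The 3-pyridyl member's reaction energy in a conductor-like polarizable continuum model of toluene amounts to 3.8 kcal/mol, the hydrogen member's to 2.6 kcal/mol: a difference of 1.2 kcal/mol, and the hydrogen member lies lower. On paper, the hydrogen member's reaction forwards and the 3-pyridyl member's backwards add up to an exchange, whose energy is the hydrogen member's reaction energy less the 3-pyridyl member's. From the gas phase to the conductor-like model of toluene, +0.4 kcal/mol is the shift of the 3-pyridyl member's reaction energy and -0.1 kcal/mol that of the hydrogen member's; the difference between the two changes by 0.5 kcal/mol, from -0.7 kcal/mol to -1.2 kcal/mol. For 292 counted pairs from 222 reactions of the class, this change of medium shifts a reaction energy by 0.1 kcal/mol and the difference within a pair by 0.2 kcal/mol, median sizes; in eight pairs out of ten the difference changes by at most 0.4 kcal/mol; a lower member is named in the gas phase in 76 pairs; in the conductor-like model of toluene that member stays lower in 63, gives way in none, and the call is too close in 13; the pairs counted for the class include this pair. For one more pair from the class, estimate the difference in the conductor-like model of toluene by the one in the gas phase; eight times out of ten the two lie within 0.4 kcal/mol; the ranking is kept in 63 of 76 ranked pairs; in this class one reaction energy alone shifts no more than a difference changes: 0.1 kcal/mol against 0.2 kcal/mol in the median; the accuracy of the continuum model is not what these counts test. For this pair the rule is off by 0.5 kcal/mol, a miss outside the 0.4 kcal/mol that covers eight pairs in ten; in the gas phase no lower member can be named, while in the conductor-like model of toluene the hydrogen member lies lower.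

How often such an estimate holds was counted on some computed cases of the class; for further cases it may hold less often.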